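`[BH3-:1][NH3+:9].C[C:3](c1cccc(OC(F)(F)F)c1)=[O:8]`

Two bonds have to be made, H9-O8 and H1-C3, and two have to be broken, H9-N9 and B1-H1, in `[BH3-:1][NH3+:9].C[C:3](c1cccc(OC(F)(F)F)c1)=[O:8]>>[BH2:1][NH2:9].C[C@@H:3](c1cccc(OC(F)(F)F)c1)[OH:8]`. As drawn, from left to right, this step is a transfer of two hydrogens from an amine borane to a carbonyl group.

Take only what the drawing gives. In `[BH3-:1][NH3+:9]`, B1 carries H1 and N9 carries H9, and B1 and N9 stay bonded to each other on both sides of the arrow. In `C[C:3](=[O:8])c1cccc(OC(F)(F)F)c1`, C3 is the carbonyl carbon: it bears a methyl group and a benzene ring with a trifluoromethoxy group, and it is double-bonded to O8. H1 has to end on C3 and H9 on O8, and C3-O8 drops to a single bond. The drawing says where the two hydrogens go. It leaves open when each of them moves and what the move costs.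

Numbers need a convention. Unless something else is named, an energy here is an electronic energy at B3LYP-D3(BJ)/def2-SVP in the gas phase, and a barrier is counted from the complex of the two partners. Also, bond orders are Wiberg bond orders in the IAO basis.

Where do H1 and H9 stand near the start of the stretch in which the bonds change? In the calculation, 1% into the stretch of the path in which the bonds change, the electronic energy at B3LYP-D3(BJ)/def2-SVP in the gas phase stands at 7.6 kcal/mol above the complex of the two partners; H9-O8 is 1.66 Å long (bond order 0.10), H1-C3 is 2.03 Å long (0.06), H9-N9 is 1.04 Å long (0.80), B1-H1 is 1.22 Å long (0.90).

Where does the transition state lie? The transition state comes at 36% of the stretch of the path in which the bonds change.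

How high is the barrier? The calculation gives a barrier of 15.0 kcal/mol in electronic energy above the complex of the two partners at B3LYP-D3(BJ)/def2-SVP in the gas phase. Beside it stands a barrier of 17.6 kcal/mol in electronic energy above the complex of the two partners at ωB97M-V/def2-TZVP//B3LYP-D3(BJ)/def2-SVP in the gas phase.

How much of the bond change is done at that saddle point? The four forming and breaking bonds have made 39% of their change in bond order at the transition state, on average: by that measure (under 40% early, over 60% late) it is early; where it lies on the way, in per cent of the stretch, is another measure.

An average can hide a great deal, so take the hydrogens one at a time. H9 has to leave N9 and end on O8: do those two bonds change one after the other, or as a pair? Along the path H9-O8 and H9-N9 change together. And how do they stand at the transition state? At the transition state, H9-O8 and H9-N9 are about equally far along.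

Now the other hydrogen, H1, which has to pass from B1 to C3. How do B1-H1 and H1-C3 stand at the transition state? At the transition state, B1-H1 and H1-C3 are about equally far along. And where does each reach its midpoint? B1-H1 is half changed at 37% of the stretch of the path in which the bonds change, and H1-C3 is half changed at 38% of that stretch.

Percentages are still only summaries. How long are H9-O8, H1-C3, H9-N9 and B1-H1 at the saddle point itself, and what bond orders do they carry? In the calculation, 36% into the stretch of the path in which the bonds change, the electronic energy at B3LYP-D3(BJ)/def2-SVP in the gas phase stands at 15.0 kcal/mol above the complex of the two partners; H9-O8 is 1.32 Å long (bond order 0.32), H1-C3 is 1.40 Å long (0.41), H9-N9 is 1.17 Å long (0.57), B1-H1 is 1.36 Å long (0.52).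

At 36% of that stretch the path is not yet at its end: the energy there lies 26.6 kcal/mol above the minimum at the product end of the path. For the whole step the calculation finds a reaction energy in electronic energy between the minima at the two ends of the path at B3LYP-D3(BJ)/def2-SVP in the gas phase that comes to -11.6 kcal/mol.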